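`O=[N+]([O-])c1ccc([C:7](=[O:3])/[CH:9]=[C:8](/C(F)(F)F)[O:4][SiH3:6])cc1`

Two bonds carry this step: O3-Si6 has to form and O4-Si6 has to break. The silyl group sits on O4 in the reactant and on O3 in the product, and nothing else leaves or joins the molecule. The reaction to read is `O=[N+]([O-])c1ccc([C:7](=[O:3])/[CH:9]=[C:8](/C(F)(F)F)[O:4][SiH3:6])cc1>>O=[N+]([O-])c1ccc(/[C:7]([O:3][SiH3:6])=[CH:9]/[C:8](C(F)(F)F)=[O:4])cc1`.

As drawn, from left to right, this step is a 1,5-shift of a silyl group between the two oxygens of a silyl enol ether of a 1,3-dicarbonyl compound.

Take the drawing atom by atom. On the left of the arrow, C7 is the ketone carbon: it holds O3 as a carbonyl oxygen and carries the aromatic ring with the nitro group. C8 holds O4 and the trifluoromethyl group, and C9, with its one hydrogen, links the two. Counting along the chain from O3 through C7, C9 and C8 to O4 gives five atoms. On the right of the arrow the roles have swapped. C8 is now the ketone carbon, so C8-O4 rises to a double bond and O3-C7 drops to a single bond. The carbon-carbon double bond moves as well: C7-C9 rises to a double bond and C9-C8 drops to a single bond. The aromatic ring and the trifluoromethyl group stay on the carbons that held them. What a chemist wants from the calculation is how high the barrier is for moving the silyl group across, and where on the path the top lies.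

Two conventions apply from here on. Unless something else is named, an energy here is an electronic energy at B3LYP-D3(BJ)/def2-SVP in the gas phase, and a barrier is counted from the minimum at the reactant end of the path. Charges are IAO charges and bond orders are Wiberg bond orders in the IAO basis.

The atoms to watch are O3, O4 and Si6. In the calculation, at 1% of the stretch of the path in which the bonds change the electronic energy at B3LYP-D3(BJ)/def2-SVP in the gas phase is 0.6 kcal/mol above the minimum at the reactant end of the path, with O3-Si6 at 2.41 Å (bond order 0.14), O4-Si6 at 1.74 Å (0.67).

Where does the transition state lie? The transition state lies at 53% of the stretch of the path in which the bonds change. How high is the barrier? The calculation gives a barrier of 6.6 kcal/mol in electronic energy above the minimum at the reactant end of the path at B3LYP-D3(BJ)/def2-SVP in the gas phase. Beside it stands a barrier of 7.2 kcal/mol in electronic energy above the minimum at the reactant end of the path at ωB97M-V/def2-TZVP//B3LYP-D3(BJ)/def2-SVP in the gas phase. How far have the bond changes come at the transition state? Judged by how far the bond changes have come at the transition state, 50% on average (under 40% early, over 60% late), the transition state is central; the per cent of the stretch says where it lies on the way, which is another measure. The path runs in one stage.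

Now back to Si6, with O3-Si6 and O4-Si6 as the bonds to read on the product side of the transition state. On the computed path, at 75% of the stretch of the path in which the bonds change the electronic energy at B3LYP-D3(BJ)/def2-SVP in the gas phase is 3.0 kcal/mol above the minimum at the reactant end of the path, with O3-Si6 at 1.79 Å (bond order 0.61), O4-Si6 at 2.10 Å (0.27). At 75% of that stretch the path is not yet at its end: the energy there lies 2.2 kcal/mol above the minimum at the product end of the path. The step has a reaction energy in electronic energy between the minima at the two ends of the path at B3LYP-D3(BJ)/def2-SVP in the gas phase that comes to 0.8 kcal/mol.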